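For the step `FC(F)[C:3]1=[CH:6][CH2:8]C[CH2:1]1>>FC(F)[C:3]1=[CH:1]C[CH:8]=[CH:6]1.[H][H]`, what do the barrier and the reaction energy come to at each of five levels of theory, and how far does the barrier differ from level to level?

H8-H1 has to form, and C8-H8 and C1-H1 have to break. In the ring, C8-C6 rises to a double bond, C3-C1 rises to a double bond, and C6-C3 drops to a single bond. The reactant `FC(F)[C:3]1=[CH:6][CH2:8]C[CH2:1]1` is a five-membered ring with a difluoromethyl group on C3 and its one double bond between C3 and C6. C1 is bonded to C3, C8 is bonded to C6, and the methylene carbon between C1 and C8 keeps both of its hydrogens. C1 and C8 each give up one hydrogen; these two atoms leave as `[H][H]`, and the ring that remains is `FC(F)C1=CCC=C1`, with two double bonds. As drawn, from left to right, this step is a loss of dihydrogen from a five-membered ring (a 1,4-elimination across the ring).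

The saddle point and the minima on both sides were optimised at B3LYP-D3(BJ)/def2-SVP, and every other level here is a single point on those geometries. Two questions are open: how high is the barrier at the geometry's own level, and what becomes of that number at each of the others? Barriers are counted from the reactant at its lowest located minimum; unless something else is named they are given in electronic energy, in the gas phase, at B3LYP-D3(BJ)/def2-SVP. The optimised saddle point of this step carries a barrier of 62.4 kcal/mol in electronic energy above the reactant at its lowest located minimum at B3LYP-D3(BJ)/def2-SVP in the gas phase. Between the two sides the calculation places a reaction energy of 33.9 kcal/mol in electronic energy between the separate, relaxed molecules of the two sides at B3LYP-D3(BJ)/def2-SVP in the gas phase.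

Basis sets come next, and the first level here keeps the functional and changes the basis set alone. On those geometries the calculation yields a barrier of 62.8 kcal/mol in electronic energy above the reactant at its lowest located minimum at B3LYP-D3(BJ)/def2-TZVP//B3LYP-D3(BJ)/def2-SVP in the gas phase. For the two sides of the step, it yields a reaction energy of 31.5 kcal/mol in electronic energy between the separate, relaxed molecules of the two sides at B3LYP-D3(BJ)/def2-TZVP//B3LYP-D3(BJ)/def2-SVP in the gas phase. In electronic energy in the gas phase, the change from B3LYP-D3(BJ)/def2-SVP to B3LYP-D3(BJ)/def2-TZVP//B3LYP-D3(BJ)/def2-SVP moves the barrier, counted from the reactant at its lowest located minimum, by 0.4 kcal/mol, which counts as about the same.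

What happens on the other basis set, in B3LYP/6-31G(d)? Here the saddle point carries a barrier of 67.5 kcal/mol in electronic energy above the reactant at its lowest located minimum at B3LYP/6-31G(d)//B3LYP-D3(BJ)/def2-SVP in the gas phase. The two sides are separated by a reaction energy of 33.0 kcal/mol in electronic energy between the separate, relaxed molecules of the two sides at B3LYP/6-31G(d)//B3LYP-D3(BJ)/def2-SVP in the gas phase. In electronic energy in the gas phase, the change from B3LYP-D3(BJ)/def2-SVP to B3LYP/6-31G(d)//B3LYP-D3(BJ)/def2-SVP raises the barrier, counted from the reactant at its lowest located minimum, by 5.1 kcal/mol.

Then the functionals. The next level keeps the basis set of the geometry's own level and changes the functional. The saddle point now has a barrier of 62.8 kcal/mol in electronic energy above the reactant at its lowest located minimum at PBE0-D3(BJ)/def2-SVP//B3LYP-D3(BJ)/def2-SVP in the gas phase. The step as a whole comes out with a reaction energy of 37.9 kcal/mol in electronic energy between the separate, relaxed molecules of the two sides at PBE0-D3(BJ)/def2-SVP//B3LYP-D3(BJ)/def2-SVP in the gas phase. In electronic energy in the gas phase, the change from B3LYP-D3(BJ)/def2-SVP to PBE0-D3(BJ)/def2-SVP//B3LYP-D3(BJ)/def2-SVP moves the barrier, counted from the reactant at its lowest located minimum, by 0.5 kcal/mol, which counts as about the same.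

The last level to ask about changes both the functional and the basis set. Its answer for the saddle point is a barrier of 66.0 kcal/mol in electronic energy above the reactant at its lowest located minimum at ωB97M-V/def2-TZVP//B3LYP-D3(BJ)/def2-SVP in the gas phase. For the two sides, its answer is a reaction energy of 33.9 kcal/mol in electronic energy between the separate, relaxed molecules of the two sides at ωB97M-V/def2-TZVP//B3LYP-D3(BJ)/def2-SVP in the gas phase. In electronic energy in the gas phase, the change from B3LYP-D3(BJ)/def2-SVP to ωB97M-V/def2-TZVP//B3LYP-D3(BJ)/def2-SVP raises the barrier, counted from the reactant at its lowest located minimum, by 3.7 kcal/mol.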